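How does this ring with three nitrogens take up the alkene, which new bonds appear, and how high is the climb?

Let us begin with the drawing: `[cH:2]1[cH:1][n:3][n:9][cH:4][n:11]1.COC(OC)[CH:6]=[CH2:10]>>COC(OC)[C@@H:6]1[C@H:1]2[CH:2]=[N:11][C@H:4]([N:9]=[N:3]2)[CH2:10]1`. In the ring, C4 sits between N9 and N11, while C1 has N3 on one side and C2 on the other. In the alkene, C6 carries the carbon with the two methoxy groups, and C10 is a plain methylene end. As drawn, from left to right, this step is a Diels-Alder reaction of an azine with an alkene or allene.

Two bonds form, C1-C6 and C4-C10. In the drawn product N3-N9 has risen to a double bond and C2-N11 has risen to a double bond, while C6-C10 has dropped to a single bond.

Now let us reason from the structures alone, as a forecaster did. The forecaster reasoned that the three ring nitrogens would make the ring the electron-poor partner. With two nitrogen neighbours, C4 should be the electrophilic end of the ring and should pair with C10. C4-C10 should therefore change before C1-C6. The forecaster thought this imbalance would be moderate, so the bonds should still change in one stage. The transition state should be central. The acetal group on C6 should lower the barrier only a little, and the forecaster guessed a definite height for it.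

Now we can follow the atoms along the path. What follows is electronic energy at B3LYP-D3(BJ)/def2-SVP in the gas phase, with each barrier counted from the complex of the two partners, wherever nothing else is named. By bond order is meant the Wiberg bond order in the IAO basis, by charge the IAO charge. The pairs to watch are C1 with C6 and C4 with C10, and in the calculation the point at 5% of the stretch of the path in which the bonds change has an electronic energy at B3LYP-D3(BJ)/def2-SVP in the gas phase of 9.3 kcal/mol above the complex of the two partners, with 2.63 Å for C1-C6 (bond order 0.06), 2.59 Å for C4-C10 (0.06).

Where does the transition state lie? The transition state lies at 53% of the stretch of the path in which the bonds change. On the character of that saddle point, the blind forecast that the transition state would be central holds: at the transition state the two forming bonds stand, on average, at 41% of their change in bond order; under 40% counts as early and over 60% as late, so it is central; the per cent of the stretch measures something else, the place on the way.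

How high is it? The climb to that transition state comes to a barrier of 22.6 kcal/mol at ωB97M-V/def2-TZVP//B3LYP-D3(BJ)/def2-SVP in the gas phase, in electronic energy, above the complex of the two partners. Beside it stands a barrier of 20.5 kcal/mol at B3LYP-D3(BJ)/def2-SVP in the gas phase, in electronic energy, above the complex of the two partners. The blind forecast of 24.0 kcal/mol for the barrier in electronic energy above the complex of the two partners at B3LYP-D3(BJ)/def2-SVP in the gas phase turned out 3.5 kcal/mol too high.

Do the two new bonds change one after the other? C4-C10 is half changed at 58% of the stretch of the path in which the bonds change, and C1-C6 is half changed at 60% of that stretch. The blind forecast that C4-C10 would change before C1-C6 along the path stays open: the calculation does not settle it. The forecast that the path would run in one stage holds: along the path the bonds change in one stage.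

Then look again at C1-C6 and C4-C10: the point at 74% of the stretch of the path in which the bonds change has an electronic energy at B3LYP-D3(BJ)/def2-SVP in the gas phase of 13.6 kcal/mol above the complex of the two partners, with 1.98 Å for C1-C6 (bond order 0.64), 1.87 Å for C4-C10 (0.71). The point at 74% of that stretch is not the path's end: its energy stands 25.8 kcal/mol above the minimum at the product end of the path. The step shows a -12.2 kcal/mol reaction energy at B3LYP-D3(BJ)/def2-SVP in the gas phase, in electronic energy, between the minima at the two ends of the path.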